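Let us put the step on the board and read it slowly: `O=c1o[cH:3][cH:9][cH:2][cH:7]1.c1ccc([C:8]#[CH:6])nc1>>O=C1O[C@@H:3]2[CH:9]=[CH:2][C@H:7]1[C:8](c1ccccn1)=[CH:6]2`.

We start at the pyrone ring. C3 is bonded directly to the ring oxygen and carries one hydrogen. C7, at the other end of the chain of four ring carbons, is bonded to the carbonyl carbon, so each of the two reacting ring atoms has an atom of the ester group as its neighbour. C9 and C2 stand between them, with C9 joined to C3 and C2 joined to C7. On the alkyne, C8 carries the pyridine ring, through the ring carbon next to the nitrogen, while C6 is the terminal carbon with its hydrogen. So one alkyne carbon bears a ring and the other bears only hydrogen.

As drawn, from left to right, this step is a Diels-Alder reaction of a 2-pyrone with an alkyne.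

Reading the two sides of the arrow, we see that two bonds form: C7-C8 joins the pyridine-bearing carbon to the ring carbon beside the carbonyl, and C3-C6 joins the terminal alkyne carbon to the ring carbon beside the oxygen. The ring oxygen and the carbonyl carbon stay in place and now link C3 to C7. Around the former pyrone ring the drawn bonds shift too: C2-C9 rises to a double bond, while C7-C2 and C9-C3 each drop to a single bond. C8-C6 is a triple bond on the left and a double bond on the right. C8 keeps the pyridine ring and C6 keeps its hydrogen.

To follow this step we need a convention: unless something else is named, an energy here is an electronic energy at B3LYP-D3(BJ)/def2-SVP in the gas phase, and a barrier is counted from the complex of the two partners. Bond orders are Wiberg bond orders in the IAO basis and charges are IAO charges.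

How high is the climb from the complex? The calculation finds a 23.9 kcal/mol barrier at B3LYP-D3(BJ)/def2-SVP in the gas phase, in electronic energy, above the complex of the two partners. Right beside it stands a 27.4 kcal/mol barrier at ωB97M-V/def2-TZVP//B3LYP-D3(BJ)/def2-SVP in the gas phase, in electronic energy, above the complex of the two partners.

Where does the transition state lie on the way? 35% of the stretch of the path in which the bonds change lies before the transition state. In terms of the bonds, judged by how far the bond changes have come at the transition state, 34% on average (under 40% early, over 60% late), the transition state is early; the per cent of the stretch says where it lies on the way, which is another measure.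

Do C3-C6 and C7-C8 change together, or one after the other? Along the path C7-C8 lags behind C3-C6. For the two new bonds, C3-C6 has made half of its change by 37% of the stretch of the path in which the bonds change, and C7-C8 has made half of its change by 60% of that stretch. We note too that along the path the bonds change in one stage.

For the rest of the way we keep our eyes on C7 and C3. At those two carbons, the point at 52% of the stretch of the path in which the bonds change has an electronic energy at B3LYP-D3(BJ)/def2-SVP in the gas phase of 18.0 kcal/mol above the complex of the two partners, with 2.36 Å for C7-C8 (bond order 0.40), 1.75 Å for C3-C6 (0.76). We stay with C7-C8 and C3-C6. Further on, the point at 98% of that stretch has an energy of -17.5 kcal/mol, with 1.65 Å for C7-C8 (bond order 0.88), 1.54 Å for C3-C6 (0.97).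

The path goes on beyond the point at 98% of that stretch: the energy there is still 15.5 kcal/mol above the minimum at the product end of the path. For the step as a whole, the computed path has a -33.0 kcal/mol reaction energy at B3LYP-D3(BJ)/def2-SVP in the gas phase, in electronic energy, between the minima at the two ends of the path.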